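`CNC(=O)[C:1]([N:2](C)[CH2:4][CH:6]=[CH2:3])=[CH2:5]`

A: Begin with the ring in which the bonds change: C1, N2, C4, C6, C3 and C5. In `CNC(=O)[C:1]([N:2](C)[CH2:4][CH:6]=[CH2:3])=[CH2:5]` five of the six links are already there, running from C5 through C1, N2, C4 and C6 to C3. Only the two methylene ends, C5 and C3, are unconnected.

B: And the product?

A: `CNC(=O)/[C:1](=[N:2]\C)[CH2:5][CH2:3][CH:6]=[CH2:4]`. C5-C3 forms and N2-C4 breaks. C1-N2 rises to a double bond and C5-C1 drops to a single bond. On the allyl side, C4-C6 rises to a double bond and C6-C3 drops to a single bond.

B: So one bond forms, one breaks, and both double bonds move over by one position. The methyl group on N2 and the amide group on C1 are carried along unchanged. What shape does the saddle point take?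

A: In the optimised structure the reacting atoms form a ring of six atoms, a chair. That geometry, and the minima on both sides, were found at B3LYP-D3(BJ)/def2-SVP in the gas phase.

B: Then every other level is a single point on those structures. How high is the barrier, and how much does the number depend on the level named beside it? State the convention before any energy.

A: Here it is: unless something else is named, an energy here is an electronic energy at B3LYP-D3(BJ)/def2-SVP in the gas phase, and a barrier is counted from the reactant at its lowest located minimum. The geometry's own level yields a 35.4 kcal/mol barrier in electronic energy above the reactant at its lowest located minimum at B3LYP-D3(BJ)/def2-SVP in the gas phase.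

B: And the energy of the whole step?

A: The same calculation has a reaction energy in electronic energy between the separate, relaxed molecules of the two sides at B3LYP-D3(BJ)/def2-SVP in the gas phase that comes to -3.1 kcal/mol.

B: Take away the dispersion term and keep the basis set. What is left?

A: One finds a 36.6 kcal/mol barrier in electronic energy above the reactant at its lowest located minimum at B3LYP/def2-SVP//B3LYP-D3(BJ)/def2-SVP in the gas phase. Put as a difference, at B3LYP-D3(BJ)/def2-SVP, in electronic energy, the D3(BJ) dispersion term lowers the barrier, counted from the reactant at its lowest located minimum, by 1.3 kcal/mol.

B: Restore the term and change the basis set.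

A: That single point comes out as a 33.8 kcal/mol barrier in electronic energy above the reactant at its lowest located minimum at B3LYP-D3(BJ)/def2-TZVP//B3LYP-D3(BJ)/def2-SVP in the gas phase. As for the shift, set against B3LYP-D3(BJ)/def2-SVP, B3LYP-D3(BJ)/def2-TZVP//B3LYP-D3(BJ)/def2-SVP lowers the barrier, counted from the reactant at its lowest located minimum, by 1.6 kcal/mol, both in electronic energy in the gas phase. For the step as a whole this level has a reaction energy in electronic energy between the separate, relaxed molecules of the two sides at B3LYP-D3(BJ)/def2-TZVP//B3LYP-D3(BJ)/def2-SVP in the gas phase that comes to -5.5 kcal/mol.

B: One level remains.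

A: It returns a 38.4 kcal/mol barrier in electronic energy above the reactant at its lowest located minimum at M06-2X/6-311+G(d,p)//B3LYP-D3(BJ)/def2-SVP in the gas phase. Its reaction energy is a reaction energy in electronic energy between the separate, relaxed molecules of the two sides at M06-2X/6-311+G(d,p)//B3LYP-D3(BJ)/def2-SVP in the gas phase that comes to -3.3 kcal/mol.

B: And its shift against the geometry's own level?

A: For that last comparison, set against B3LYP-D3(BJ)/def2-SVP, M06-2X/6-311+G(d,p)//B3LYP-D3(BJ)/def2-SVP raises the barrier, counted from the reactant at its lowest located minimum, by 3.1 kcal/mol, both in electronic energy in the gas phase.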